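Bonds to make and break, read off `C[C:9](=[O:5])[C@H:6](C(F)(F)F)[SiH:2](C)C>>C/[C:9]([O:5][SiH:2](C)C)=[CH:6]\C(F)(F)F`: Si2-O5 is the new one on the product side, and Si2-C6 is the one gone. The step drawn here, read from left to right, is a 1,3-shift of a silyl group from carbon to oxygen. Left side: a ketone. C9 is the carbonyl carbon, double-bonded to O5, with a methyl group on it and a single bond to C6. C6 is a stereocentre as drawn, with four different partners: one hydrogen, a trifluoromethyl group, the silicon Si2 and the carbon C9. Si2 carries one hydrogen and two methyl groups. Right side: a silyl enol ether. O5 now links Si2 to C9. C6-C9 rises to a double bond, and C9-O5 drops to a single bond. C6 has three partners here: one hydrogen, the trifluoromethyl group and C9, which leaves it with no stereocentre as drawn. The new double bond is drawn with a defined geometry. The methyl group on C9 and the trifluoromethyl group on C6 stand on one side of it, while O5 and the hydrogen on C6 stand on the other. Electronic energies in the gas phase are used throughout; by reaction energy is meant the difference between the reactant and the product, each at its lowest located minimum; both levels are run on one set of geometries, from B3LYP-D3(BJ)/def2-SVP. From M06-2X/def2-TZVP to ωB97M-V/def2-TZVP this step's reaction energy goes from -11.9 kcal/mol to -9.4 kcal/mol; that is a shift of +2.5 kcal/mol. Over 203 counted steps of this class, the same change of level shifts the reaction energy by +2.9 kcal/mol in the median, by +2.5 kcal/mol to +3.4 kcal/mol in eight of ten; this step is among those counted and lies at the lower end of that span. As to a further step of the class, its reaction energy at M06-2X/def2-TZVP plus 2.9 kcal/mol stands for the one at ωB97M-V/def2-TZVP; 0.5 kcal/mol is the margin, that span's farthest reach from its median; such a margin covers the move from one level to the other and says nothing of the error left at the second. For this step the rule yields -11.9 kcal/mol plus 2.9 kcal/mol, that is -9.0 kcal/mol; the value computed at ωB97M-V/def2-TZVP is -9.4 kcal/mol; the two values lie 0.4 kcal/mol apart, inside the margin.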